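We put two drawings on the board: `[NH2+:2]=[CH-:11].C=CN[CH:10]=[CH2:14]>>[H]/[N:2]=[CH:11]/[CH:10](NC=C)[CH3:14]`, which we call the first reaction, and `[CH2:6]=[CH2:7].C[C-:12]=[N+:4]=[O:8]>>C[C:12]1=[N:4][O:8][CH2:7][CH2:6]1`, which we call the second reaction. How close do the barriers of the vinyl amine that takes up a carbon and a hydrogen and of the ring closure of ethylene with its carbon-nitrogen-oxygen chain lie in electronic energy, and which of the two stands higher in free energy?

We begin with the first reaction and go through it atom by atom. On the left stands a very small species: the carbon C11, double-bonded to the nitrogen N2. The drawing puts a formal minus charge on C11 and a formal plus charge on N2. Hydrogens sit on both of these atoms, and H2 is one of those on N2. Beside this species stands an amine whose nitrogen carries a hydrogen and two vinyl groups. Just one of the vinyl groups has labels on it: C10 is the carbon bound to the amine nitrogen, and C14 is the methylene end. The other vinyl group carries no labels and stays untouched from left to right, and the hydrogen on the amine nitrogen stays in its place too.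

Now we read what changes. C10-C11 forms, so the small species ends up attached to the vinyl carbon next to the amine nitrogen. C14-H2 forms and N2-H2 breaks, which carries H2 from the nitrogen of the small species over to the methylene end of the vinyl group. C10-C14 drops to a single bond. On the right-hand side, then, C14 is a methyl group. C10 bears that methyl group, the amine nitrogen with its untouched vinyl group, its own hydrogen and C11. C11 and N2 are still joined by a double bond, with a hydrogen on each, and the formal charges have gone from the drawing. What stands at the end that was absent at the start is a methyl group and a new carbon-carbon link, in an open chain with no ring anywhere.

Turn to the second reaction. Ethylene stands on the left, its carbons labelled C6 and C7, with hydrogens on both and nothing else attached. Next to it stands a chain of C12, N4 and O8, drawn with double bonds along it, a formal minus charge on C12 and a formal plus charge on N4. A methyl group sits on C12, and all the hydrogens of this species sit on that methyl group.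

C6-C12 forms and C7-O8 forms, so the ethylene carbons span the two ends of the chain and a ring closes. The product is a ring of five atoms, running C12, N4, O8, C7, C6. C7-C6 drops to a single bond, and O8-N4 drops to a single bond. The methyl group stays on C12, every hydrogen stays on the carbon that held it at the start, and the formal charges have gone here too.

Reading the two drawings across, each turns a carbon-carbon double bond into a single bond, and each makes one new bond between carbons. Each starts with a species that bears formal charges and ends with a product that bears none. The second new bond is where they part: a bond from carbon to hydrogen in the first reaction, a bond from carbon to oxygen in the second reaction. One product is an open chain, the other a ring. Side by side on the board, in the first reaction a hydrogen is among the atoms whose bonds form or break, in the second reaction none is; both start from two molecules and end as one; the two are paired because their electronic barriers lie within 5.0 kcal/mol, their heavy atoms within three, they share no molecule and are not of one class.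

All barriers here stand at ωB97M-V/def2-TZVP on geometries from B3LYP-D3(BJ)/def2-SVP in the gas phase; each barrier is counted from the separated molecules. A frequency calculation at B3LYP-D3(BJ)/def2-SVP gives the zero-point and thermal terms; the temperature is 298.15 K. From electronic energy to free energy, the first reaction's barrier in kcal/mol reads 13.3 (electronic energy), 12.3 (zero-point energy added), 11.3 (enthalpy), 23.1 (free energy, harmonic, 1 atm), 21.4 (free energy, low modes after Grimme, 1 M). From electronic energy to free energy, the second reaction's barrier in kcal/mol reads 13.7 (electronic energy), 15.0 (zero-point energy added), 14.1 (enthalpy), 24.6 (free energy, harmonic, 1 atm), 22.9 (free energy, low modes after Grimme, 1 M). At 298.15 K a move of the standard state from 1 atm to 1 M takes 1.9 kcal/mol (RT ln 24.46) off both free-energy barriers: two molecules become one saddle point in each reaction. What is left of the last step once the standard state is set aside, +0.2 in the first reaction and +0.2 kcal/mol in the second, is the low modes' treatment after Grimme.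

In electronic energy the two barriers lie within 1.0 kcal/mol of each other; in free energy (low modes after Grimme, 1 M) the second reaction's is the higher by 1.5 kcal/mol. Zero-point energy changes the first reaction's barrier less the second's by -2.3, the step to enthalpy by -0.1, the step to free energy by +1.3 and the last step by 0.0 kcal/mol: -1.1 kcal/mol in all, from -0.4 kcal/mol in electronic energy to -1.5 kcal/mol in free energy (low modes after Grimme, 1 M); a plus raises the first reaction's barrier against the second's. Of the four steps zero-point energy moves the gap most; in 57 of every 100 pairs of this kind (a hydrogen at the changing bonds in one reaction alone; both from two molecules to one) chosen as this one is, computed alike, in which one step leads at all, the same step leads; zero-point energy and the step to free energy pull against each other. With zero-point energy the first reaction's barrier changes by -1.0 and the second reaction's by +1.3 kcal/mol: the lower step is the first reaction's.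

N2-H2 sits on the positively charged nitrogen of the small species on the left of the drawing, the atom double-bonded to C11. Before anything changes the first reaction has ten bonds to hydrogen as drawn, the second seven. The first reaction has ten modes above 2,500 cm-1 in the two separate molecules and nine at the saddle point; the second has seven and seven; in both the first count equals the number of bonds to hydrogen atoms; the first reaction has one such mode fewer at its saddle point and one bond to hydrogen that breaks, N2-H2; the second reaction has none fewer and none that breaks. Of the two zero-point steps the modes above 2,500 cm-1 give -4.8 in the first reaction and +0.1 kcal/mol in the second, the lower in the first reaction; all other modes together give +3.8 in the first and +1.2 kcal/mol in the second. As in 67 of 100 pairs of this kind, the reaction with a hydrogen among the atoms whose bonds form or break has the lower zero-point step; this share is counted over all pairs of the kind, and asks only which zero-point step is the lower. Stretches of bonds to hydrogen make up the modes above 2,500 cm-1; the first reaction's saddle point has one such stretch fewer than the two separate molecules, that of the bond to hydrogen that breaks, and that stretch's zero-point energy comes off the barrier; of the gap of 4.9 kcal/mol that the modes above 2,500 cm-1 put between the two zero-point steps, all other modes together close 2.6 kcal/mol again.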